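What does this small imine lose in this step, and how should I read the barrier quoted for it? Let us start at the drawing, `C[CH:9](O)[N:7]=[CH2:4]>>C[C:9](O)=[N+:7]=[CH-:4].[H][H]`: C9 carries a methyl group, a hydroxyl group and the hydrogen H9, and its fourth bond runs to N7. Next to it, N7 is double-bonded to C4, a methylene end with H4 as one of its two hydrogens. What changes in this step is this: a hydrogen-hydrogen bond forms, two carbon-hydrogen bonds break and a carbon-nitrogen single bond becomes a double bond; the class of this step holds steps that start from one molecule, taken from two public data sets and computed anew, that share one pattern of such changes with it. The sorting looks at the changing bonds and at which of them share an atom, at nothing beyond in the molecule; the members hold up to 7 non-hydrogen atoms.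

Now to the step itself. The reactant, `[CH2:4]=[N:7][CH:9](C)O`, has five non-hydrogen atoms and no ring. C4 and C9 are both bonded to N7, which places the two reacting hydrogens on carbons one nitrogen apart. C9-H9 breaks and C4-H4 breaks, and H4-H9 forms, the one bond of the small product, `[H][H]`, a hydrogen molecule. In the larger product, `[CH-:4]=[N+:7]=[C:9](C)O`, C9-N7 rises to a double bond, and N7 now bears two double bonds and a formal positive charge. C4 bears one hydrogen and a formal negative charge, and C9, now free of hydrogen, bears the methyl group and the hydroxyl group beside N7.

In this class one molecule passes through the saddle point; level, geometries and harmonic frequencies: B3LYP-D3(BJ)/def2-SVP; an ideal gas, 298.15 K, 1 atm; barriers count from the minimum at the reactant end of the path. To reach a free energy of activation the electronic barrier is corrected for zero-point energy, for thermal enthalpy and, through minus the temperature times its change, for entropy. In electronic energy the barrier is 65.6 kcal/mol, in free energy 60.6 kcal/mol: this step's correction comes to -5.0 kcal/mol. Over 40 counted steps of the class: a median correction of -5.8 kcal/mol, -6.7 kcal/mol to -4.6 kcal/mol for four in five; this step's correction lies inside that range. On a further step of the class take 5.8 kcal/mol off the electronic barrier and keep a margin of 1.2 kcal/mol: that held in at least four of five counted steps. Tried on this step: 65.6 kcal/mol with 5.8 kcal/mol taken off comes to 59.8 kcal/mol; the calculation gives 60.6 kcal/mol: 0.8 kcal/mol off, inside the margin. On the same geometries the more reliable ωB97M-V/def2-TZVP gives this step an electronic barrier of 73.4 kcal/mol.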